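`C[N:1]([C:2](OCC#N)=[O:3])[Si:5](C)(C)C`

N1 carries three groups: a methyl group, the trimethylsilyl group through Si5, and the carbonyl carbon C2. C2 holds the doubly bonded O3 and a second oxygen, which leads through a methylene carbon to a cyano group. Si5 on N1 and O3 on C2 are therefore neighbours across the N1-C2 bond. The reaction as drawn is `C[N:1]([C:2](OCC#N)=[O:3])[Si:5](C)(C)C>>C/[N:1]=[C:2](\OCC#N)[O:3][Si:5](C)(C)C`.

As drawn, from left to right, this step is a 1,3-shift of a silyl group from nitrogen to oxygen.

The Si5-O3 bond forms and the Si5-N1 bond breaks. In the drawing, N1-C2 rises to a double bond and C2-O3 drops to a single bond.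

The forecaster pictured silicon bridging N1 and O3 at the saddle point. The forecaster reasoned that silicon tolerates such bridging well. The forecaster judged that a partial loss of conjugation along N1-C2-O3 would add to the cost. The nucleophilic carbonyl oxygen and the electrophilic silicon were expected to keep that cost from being severe. The forecaster argued that the silicon-oxygen bond is stronger than the silicon-nitrogen bond and should favour the product. The forecaster reasoned that the product would give up the carbonyl group and its conjugation with the nitrogen lone pair and the ester oxygen. The forecaster concluded that these two effects would almost cancel with the reactant slightly favoured.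

What follows is electronic energy at ωB97M-V/def2-TZVP on geometries from B3LYP-D3(BJ)/def2-SVP in the gas phase wherever nothing else is named, with each barrier counted from the reactant at its lowest located minimum. The migration of Si5 from N1 to O3 faces a barrier of 23.4 kcal/mol in electronic energy above the reactant at its lowest located minimum at ωB97M-V/def2-TZVP//B3LYP-D3(BJ)/def2-SVP in the gas phase. The blind forecast of 26.0 kcal/mol for the barrier in electronic energy above the reactant at its lowest located minimum at ωB97M-V/def2-TZVP//B3LYP-D3(BJ)/def2-SVP in the gas phase was 2.6 kcal/mol too high.

Other levels can be applied to the same structures. Keeping the structures of the saddle point and of the minima on both sides as B3LYP-D3(BJ)/def2-SVP gave them, the barrier in electronic energy above the reactant at its lowest located minimum in the gas phase is 26.2 kcal/mol at B3LYP-D3(BJ)/def2-SVP, 25.5 kcal/mol at B3LYP-D3(BJ)/def2-TZVP, 26.8 kcal/mol at M06-2X/6-311+G(d,p), 23.7 kcal/mol at PBE0-D3(BJ)/def2-TZVP and 23.4 kcal/mol at ωB97M-V/def2-TZVP. The first comparison keeps the functional and changes the basis set. Set against B3LYP-D3(BJ)/def2-SVP, B3LYP-D3(BJ)/def2-TZVP//B3LYP-D3(BJ)/def2-SVP moves the barrier, counted from the reactant at its lowest located minimum, by 0.7 kcal/mol, which counts as about the same, both in electronic energy in the gas phase. The other two comparisons change the functional as well as the basis set. Set against B3LYP-D3(BJ)/def2-SVP, M06-2X/6-311+G(d,p)//B3LYP-D3(BJ)/def2-SVP moves the barrier, counted from the reactant at its lowest located minimum, by 0.6 kcal/mol, which counts as about the same, both in electronic energy in the gas phase. Set against B3LYP-D3(BJ)/def2-SVP, PBE0-D3(BJ)/def2-TZVP//B3LYP-D3(BJ)/def2-SVP lowers the barrier, counted from the reactant at its lowest located minimum, by 2.5 kcal/mol, both in electronic energy in the gas phase.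

Where does the step lead? The path ends with a reaction energy in electronic energy between the minima at the two ends of the path at ωB97M-V/def2-TZVP//B3LYP-D3(BJ)/def2-SVP in the gas phase that comes to 9.6 kcal/mol. The calculation also has a reaction energy in electronic energy between the minima at the two ends of the path at B3LYP-D3(BJ)/def2-SVP in the gas phase that comes to 10.4 kcal/mol. The two sides show a reaction energy in electronic energy between the separate, relaxed molecules of the two sides at ωB97M-V/def2-TZVP//B3LYP-D3(BJ)/def2-SVP in the gas phase that comes to 9.2 kcal/mol. As for the energy of the step, the blind forecast of 3.0 kcal/mol for the reaction energy in electronic energy between the separate, relaxed molecules of the two sides at ωB97M-V/def2-TZVP//B3LYP-D3(BJ)/def2-SVP in the gas phase was 6.2 kcal/mol too low.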